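The bonds at stake stand in the drawn step `C=C(C)/[CH:1]=[N:2]/[C:3](=C)[O:7]O>>C=C(C)[CH:1]([N:2]=[C:3]=C)[O:7]O`: C1-O7 forms and C3-O7 breaks. The hydroperoxy group thus changes carbon. In the reactant, O7 is bonded to C3, and C1 is doubly bonded to N2. The second oxygen of the group stays bonded to O7 on both sides of the arrow.

What happens to the atoms between the two carbons? C1-N2 drops to a single bond and N2-C3 rises to a double bond. C3 keeps its double bond to the methylene carbon, so in the product it carries double bonds on both sides. The branch on C1, with its methyl group and its methylene end, is drawn unchanged.

At the saddle point the reacting atoms form a ring of four atoms: C1, N2, C3 and O7. That saddle point and the minima on both sides were optimised at B3LYP-D3(BJ)/def2-SVP in gas phase. How high is the saddle point, what separates the two ends of the path, and how far do these numbers differ from one level to another?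

Barriers are counted from the minimum at the reactant end of the path; unless something else is named they are given in electronic energy, in the gas phase, at B3LYP-D3(BJ)/def2-SVP. The calculation places this saddle point at a barrier of 56.6 kcal/mol in electronic energy above the minimum at the reactant end of the path at B3LYP-D3(BJ)/def2-SVP in the gas phase. The step as a whole comes with a reaction energy of 12.7 kcal/mol in electronic energy between the minima at the two ends of the path at B3LYP-D3(BJ)/def2-SVP in the gas phase.

What does another level make of these structures? Each further level is a single point on the geometries just named. The first of them assigns the saddle point a barrier of 60.4 kcal/mol in electronic energy above the minimum at the reactant end of the path at M06-2X/def2-TZVP//B3LYP-D3(BJ)/def2-SVP in the gas phase. The step as a whole then comes with a reaction energy of 9.1 kcal/mol in electronic energy between the minima at the two ends of the path at M06-2X/def2-TZVP//B3LYP-D3(BJ)/def2-SVP in the gas phase. What is the shift in the barrier? Going from B3LYP-D3(BJ)/def2-SVP to M06-2X/def2-TZVP//B3LYP-D3(BJ)/def2-SVP, in electronic energy in the gas phase, raises the barrier, counted from the minimum at the reactant end of the path, by 3.8 kcal/mol.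

The remaining level is again a single point on those structures. For the saddle point it yields a barrier of 56.0 kcal/mol in electronic energy above the minimum at the reactant end of the path at ωB97M-V/def2-TZVP//B3LYP-D3(BJ)/def2-SVP in the gas phase. For the step as a whole it yields a reaction energy of 8.7 kcal/mol in electronic energy between the minima at the two ends of the path at ωB97M-V/def2-TZVP//B3LYP-D3(BJ)/def2-SVP in the gas phase. And the shift in the barrier here? Going from B3LYP-D3(BJ)/def2-SVP to ωB97M-V/def2-TZVP//B3LYP-D3(BJ)/def2-SVP, in electronic energy in the gas phase, moves the barrier, counted from the minimum at the reactant end of the path, by 0.5 kcal/mol, which counts as about the same.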